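Cyclopropyl member: `Br[C:3]([CH:9]=[CH2:6])=[CH2:7].C1CC1[CH:5]=[O:8]>>Br[C:3]1=[CH:9][CH2:6][C@H:5](C2CC2)[O:8][CH2:7]1`. Methoxycarbonyl member: `Br[C:3]([CH:9]=[CH2:6])=[CH2:7].COC(=O)[CH:5]=[O:8]>>COC(=O)[C@@H:5]1[CH2:6][CH:9]=[C:3](Br)[CH2:7][O:8]1`. The two reactions shown share their class: either one, taken from left to right as drawn, is a hetero-Diels-Alder reaction of a diene with a heterodienophile.

Same in both: the left-hand side has the open-chain diene, its four carbons in the row C7, C3, C9, C6, with bromine on C3 and double bonds C3-C7 and C6-C9. Beside it stands an aldehyde whose double bond joins C5 to O8. The right-hand side of each reaction is one molecule, a six-membered ring running C3, C9, C6, C5, O8, C7. Two bonds are new on the right: C6-C5 forms and C7-O8 forms, and these two close the ring. The double bonds of the left-hand side are gone: C3-C7 drops to a single bond, C6-C9 drops to a single bond, and C5-O8 drops to a single bond. C9-C3 rises to a double bond, the one double bond of the ring. The changed group sits on C5: a cyclopropyl ring in the cyclopropyl member, a methoxycarbonyl group in the methoxycarbonyl member. On the left-hand side it is attached to the aldehyde carbon C5, on the right-hand side to the ring carbon C5, between C6 and O8. Either way it stands directly on an atom whose bonds change.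

The same structures, those optimised at B3LYP-D3(BJ)/def2-SVP, are used at both levels; the four reaction energies are electronic energies, computed for the gas phase; a difference of 1.0 kcal/mol or less is too close to call; above that, the lower reaction energy is the more negative or less positive one; both reaction energies are defined alike: the difference between the separate, relaxed molecules of the two sides, with the left-hand side subtracted. The reaction energies at B3LYP/def2-SVP are -18.8 kcal/mol (the cyclopropyl member) and -27.0 kcal/mol (the methoxycarbonyl member); the methoxycarbonyl member's reaction energy is the lower of the two, by 8.2 kcal/mol. Taken at B3LYP-D3(BJ)/def2-SVP, the reaction energy is -24.2 kcal/mol in the cyclopropyl member's case and -33.6 kcal/mol in the methoxycarbonyl member's, so that the methoxycarbonyl member lies 9.4 kcal/mol lower. The difference, the methoxycarbonyl member's reaction energy less the cyclopropyl member's, is itself a reaction energy: that of a formal exchange, the methoxycarbonyl member's reaction run forwards and the cyclopropyl member's run backwards. On going from B3LYP/def2-SVP to B3LYP-D3(BJ)/def2-SVP the reaction energy of the cyclopropyl member shifts by -5.4 kcal/mol, the one of the methoxycarbonyl member by -6.6 kcal/mol; with its sign, the difference is -8.2 kcal/mol before and -9.4 kcal/mol after the change, 1.2 kcal/mol apart. For 1,499 counted pairs from 1,358 reactions of the class, a reaction energy shifts by 6.8 kcal/mol in the median, a difference by 0.4 kcal/mol (sizes only); eight in ten differences change by 1.3 kcal/mol at most; of 1,148 pairs with a lower member at B3LYP/def2-SVP, that member is still the lower at B3LYP-D3(BJ)/def2-SVP in 1,013, the other one in 6, and the call is too close in 129; the pairs counted for the class include this pair. If a pair is a new one of this class, carry the difference at B3LYP/def2-SVP over unchanged; eight times out of ten the difference at B3LYP-D3(BJ)/def2-SVP lies within 1.3 kcal/mol of that; in 1,013 of the 1,148 ranked pairs the lower member stays the same; for a single reaction energy the median shift is 6.8 kcal/mol: at least twice a difference's 0.4 kcal/mol; the counts compare one setting with the other and give no verdict on either level. Carried over unchanged, this pair's difference would be off by 1.2 kcal/mol, within the 1.3 kcal/mol allowed; at B3LYP/def2-SVP as at B3LYP-D3(BJ)/def2-SVP, the lower reaction energy belongs to the methoxycarbonyl member.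

How often such an estimate holds was counted on some computed cases of the class; for further cases it may hold less often.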